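`F[C:5]1=[CH:4][CH2:8][C:6](=[O:7])[CH2:2]1`

The bonds to name are C8-C6 and C2-C6 in `F[C:5]1=[CH:4][CH2:8][C:6](=[O:7])[CH2:2]1>>[O+:7]#[C-:6].F[C:5]([CH:4]=[CH2:8])=[CH2:2]`: those two break, and you will find no new bond between atoms that were apart. What do you have on the left? The ketone `[O:7]=[C:6]1[CH2:8][CH:4]=[C:5](F)[CH2:2]1`, a single ring of five carbons. Walk round it by the labels: C5, C4, C8, C6, C2, and back to C5. What comes out on the right? Two molecules: carbon monoxide, `[C-]#[O+]`, and the diene `C=CC(=C)F`.

The step drawn here, read from left to right, is a cheletropic loss of carbon monoxide from a cyclic ketone to a diene.

Now let us go through the step atom by atom. Start at C6, the carbonyl carbon. It holds O7 and is bonded to two ring carbons, C8 and C2. Cut C8-C6 and C2-C6, and C6 leaves the ring with O7 still on it. That pair of atoms is the whole of the departing molecule, and C6-O7 rises to a triple bond as drawn. What happens to the four carbons that stay? They make an open chain: C2, C5, C4, C8. C4-C5 is the double bond of the ring, and it drops to a single bond. C8-C4 rises to a double bond, and C5-C2 rises to a double bond. The one double bond in the middle of the chain gives way to two at its ends, and there is your diene.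

What does this step bear at the reacting atoms? Fluorine sits on C5, one of the two carbons of the double bond in the ring, and it stays on C5 in the diene, at an inner position of the chain. C4 bears a single hydrogen. C8 and C2 each carry two hydrogens in the ketone, and each becomes a methylene end of the diene. C6 bears no hydrogen at all. Now look at the neighbours of the two breaking bonds. On one side of C6 stands C8, whose neighbour C4 holds hydrogen. On the other side stands C2, whose neighbour C5 holds fluorine. The ketone carries no substituent beyond that one fluorine.

At B3LYP-D3(BJ)/def2-SVP in the gas phase: electronic energies, counted from the minimum at the reactant end of the path; a bond's progress is the share made of its change in Wiberg bond order between the path's two ends.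

52.7 kcal/mol is the barrier, +27.2 kcal/mol the reaction energy.

The saddle point in numbers: C8-C6 2.08 Å (bond order 0.44) and C2-C6 2.16 Å (bond order 0.40).

57%: so far, on the mean, the two breaking bonds have come at the saddle point; over 333 steps of the class, computed alike, the median is 58%, and the middle eight tenths run from 56% to 60%: this step lies at the lower edge of that span, within a point of its end.

Cut in two at their median reaction energy, +28.4 kcal/mol, these steps stand so: the less uphill half has its saddle points at a median of 57%, the other half at 58%: within a point of each other: in this class the two halves do not part; this step is of the less uphill half.

Three classes computed alike, in the order of their median reaction energies, each with that median and with the median of how far the bonds have come at its saddle points: 67 steps of the kind an allylboration of an aldehyde: -36.4 kcal/mol, 38%; 165 steps of the kind a hetero-Diels-Alder reaction of a heterodiene with an alkene: -29.0 kcal/mol, 35%; this step's own class, 333 steps: +28.4 kcal/mol, 58%.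

Within 2 points of the median of this step's class: there lie eight of ten or more of its steps, and so much a next step of the class has to allow for.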